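The substrate `N=[C:4]=[CH:6]C1OC1O` carries a cumulated chain: a terminal imine nitrogen is double-bonded to C4, and C4 is double-bonded to C6. C6 bears one hydrogen atom and is attached to a three-membered epoxide ring, whose other carbon carries a hydroxyl group. The second reactant is a hydrogen molecule, `[H][H]`, made of Ha and Hb. In the product `[H]/N=[CH:4]/[CH2:6]C1OC1O` both hydrogen atoms sit on the carbon chain. C4-Ha forms, C6-Hb forms, and Hb-Ha breaks. C6-C4 drops to a single bond, leaving an imine next to a methylene group. The four reacting atoms C4, C6, Hb and Ha make up a ring of four atoms at the transition state.

From the structures, one would expect a costly reaction. The forecaster reasoned that a four-centre addition of a hydrogen molecule to a carbon-carbon double bond cannot make both new bonds in good overlap while the old bond breaks. It reasoned that the cumulated chain should be a better partner than a plain alkene, since C4 was thought to be the electrophilic centre and C6 the nucleophilic end. The hydrogen molecule was expected to split unevenly, with Ha going to C4 as a hydride-like atom. Hb would then be delivered to C6 as a proton-like atom, so that Hb-Ha should change before C6-Hb. The forecaster pictured a path in two stages through a single transition state. The epoxide and its hydroxyl group were expected to leave this mechanism unchanged. The barrier should remain high in the forecaster's view, because splitting a hydrogen molecule unaided by a metal was thought to demand much energy. The forecaster argued that a reaction releasing energy yet distorted at the saddle should have a central transition state.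

Two conventions apply to what follows: the level is B3LYP-D3(BJ)/def2-SVP in the gas phase and the energies are given in electronic energy, unless something else is named; a barrier is counted from the complex of the two partners, and charges are IAO charges and bond orders are Wiberg bond orders in the IAO basis.

The path is followed from the reactant end, and the thing to look at there is where Ha and Hb stand relative to C4 and C6. In the calculation, at 2% of the stretch of the path in which the bonds change the electronic energy at B3LYP-D3(BJ)/def2-SVP in the gas phase is 32.1 kcal/mol above the complex of the two partners, with C6-Hb at 2.43 Å (bond order 0.00), C4-Ha at 1.89 Å (0.06), Hb-Ha at 0.77 Å (0.88).

Next comes the top of the profile. The saddle point corresponds to a barrier of 55.7 kcal/mol in electronic energy above the complex of the two partners at B3LYP-D3(BJ)/def2-SVP in the gas phase. A single-point refinement on the same geometry yields a barrier of 57.7 kcal/mol in electronic energy above the complex of the two partners at ωB97M-V/def2-TZVP//B3LYP-D3(BJ)/def2-SVP in the gas phase. On the height, the blind forecast of 55.0 kcal/mol for the barrier in electronic energy above the complex of the two partners at B3LYP-D3(BJ)/def2-SVP in the gas phase came out 0.7 kcal/mol too low, which counts as a hit. As for its location, the transition state lies at 33% of the stretch of the path in which the bonds change. The blind forecast that the transition state would be central holds: judged by how far the bond changes have come, the transition state is central.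

Do the three bonds to hydrogen change as one event? The computed bond orders say that Hb-Ha is half changed at 27% of the stretch of the path in which the bonds change, and C6-Hb is half changed at 82% of that stretch. The sequence: the blind forecast that Hb-Ha would change before C6-Hb along the path holds: along the path C6-Hb lags behind Hb-Ha. Concerning the carbon-hydrogen pair, along the path C6-Hb lags behind C4-Ha. For the overall form of the profile, the blind forecast that the path would run in two stages holds: the path runs in two stages through a single transition state, with no minimum between them.

What remains is the product end, where the contact of Hb with C6 and the separation of the two hydrogen atoms are the quantities to inspect: at 99% of the stretch of the path in which the bonds change the electronic energy at B3LYP-D3(BJ)/def2-SVP in the gas phase is 7.4 kcal/mol below the complex of the two partners, with C6-Hb at 1.16 Å (bond order 0.79), C4-Ha at 1.11 Å (0.92), Hb-Ha at 2.10 Å (0.00).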